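The question: which bonds change in `COC[C@H:3]([O:4][CH:8]=[CH2:1])[CH:6]=[CH2:7]>>COC/[CH:3]=[CH:6]/[CH2:7][CH2:1][CH:8]=[O:4]`, and how high is the barrier of this step?

C1-C7 has to be made and O4-C3 has to be broken. No other bond appears or vanishes outright. Read along the chain of the reactant, the reacting atoms run C1, C8, O4, C3, C6, C7. C1 and C8 make up a vinyl group on the ether oxygen O4, and C3, C6 and C7 make up an allyl unit on the other side of that oxygen. The two ends of this chain, C1 and C7, are both methylene carbons, and they are the atoms that meet. The bond that goes, O4-C3, stands in the middle of the chain. This is a Claisen rearrangement of an allyl vinyl ether.

The two double bonds each shift one place along the chain. C8 and O4 end up as an aldehyde group, and C3 and C6 end up as a carbon-carbon double bond, drawn trans, with the methoxymethyl group still on C3. C1 and C7 become the two methylene groups between the aldehyde carbon and that alkene. C3 is a stereocentre in the drawn reactant and an alkene carbon in the drawn product, so the stereocentre is gone. Every hydrogen stays on its carbon, and none of the bonds in the methoxymethyl group changes. All six bond changes belong to the same step. Neither drawn structure holds a ring. At the saddle point the reacting atoms form a ring of six atoms, in the shape of a boat.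

Energies are electronic, at B3LYP-D3(BJ)/def2-SVP; the barrier is counted from the minimum at the reactant end of the path; each number in a solvent rests on single points at the gas-phase geometries and is set against the gas phase; 0.5 kcal/mol or less counts as about the same. The calculation gives this rearrangement a barrier of 29.8 kcal/mol in the gas phase. In the conductor-like model acetonitrile lowers the barrier by 0.9 kcal/mol and toluene lowers it by 0.4 kcal/mol: the second counts as about the same as in the gas phase. In SMD acetonitrile lowers the barrier by 1.1 kcal/mol and toluene lowers it by 0.9 kcal/mol. The conductor-like model and SMD lie within 0.5 kcal/mol of each other in the barrier, for each solvent. Charges are IAO charges. The labelled atoms are the five carbons C1, C3, C6, C7 and C8 and the ether oxygen O4: C1-C7 forms, O4-C3 breaks, C8-O4 rises to a double bond, C3-C6 rises to a double bond, C1-C8 drops to a single bond and C6-C7 drops to a single bond. At the transition state the labelled atoms bear about as much charge, signs aside, as at the reactant end of the path. In every 100 steps computed alike whose labelled atoms bear about as much charge, signs aside, at the transition state, acetonitrile in the conductor-like model lowers the barrier in 51, raises it in 16 and leaves it about the same in 33: this step belongs to the 51 with the lower barrier; in SMD acetonitrile lowers this step's barrier.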